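Let us look at what stands on the board: `c1ccc([C:5]#[N+:6][S-:2])cc1.CC(C)[C:7]#[C:4]C>>CC(C)[c:7]1[c:5](-c2ccccc2)[n:6][s:2][c:4]1C` On the left, a phenyl ring sits on C5, C5 is bonded to N6, and N6 carries S2 at the end of the chain. N6 bears the formal positive charge and S2 the formal negative one. The partner is an alkyne with an isopropyl group on C7 and a methyl group on C4. On the right we see a five-membered ring made of C7, C5, N6, S2 and C4, and each of the three groups stays on its own carbon. Two bonds form: C5-C7 and S2-C4. C5-N6 and C7-C4 are triple bonds on the left and ring bonds on the right. As drawn, from left to right, this step is a 1,3-dipolar cycloaddition of a nitrile sulfide to an alkyne.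

The saddle point and the minima on both sides are optimised at B3LYP-D3(BJ)/def2-SVP, and every other level is a single point on those structures. So we have two questions for the board. How high is the saddle point between these two sides? And what number does each level give for it, with the structures held as they are? To talk about heights we need a convention: energies are given in electronic energy at B3LYP-D3(BJ)/def2-SVP in the gas phase and a barrier is counted from the separated molecules, unless something else is named. For the level that found the structures, the calculation gives a barrier that comes to 10.3 kcal/mol in electronic energy above the separated molecules at B3LYP-D3(BJ)/def2-SVP in the gas phase.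

Now we go along the row of levels. The next one brings a barrier that comes to 21.2 kcal/mol in electronic energy above the separated molecules at B3LYP/def2-SVP//B3LYP-D3(BJ)/def2-SVP in the gas phase. The one after it comes with a barrier that comes to 12.3 kcal/mol in electronic energy above the separated molecules at PBE0-D3(BJ)/def2-TZVP//B3LYP-D3(BJ)/def2-SVP in the gas phase. The last in our row has a barrier that comes to 16.5 kcal/mol in electronic energy above the separated molecules at ωB97X-D/def2-TZVP//B3LYP-D3(BJ)/def2-SVP in the gas phase.

What about the two ends of the path? How much energy lies between the molecules on the left and the ring on the right? We keep the same order here. The geometry's own level has a reaction energy of -73.0 kcal/mol in electronic energy between the separate, relaxed molecules of the two sides at B3LYP-D3(BJ)/def2-SVP in the gas phase. The next entry is a reaction energy of -61.0 kcal/mol in electronic energy between the separate, relaxed molecules of the two sides at B3LYP/def2-SVP//B3LYP-D3(BJ)/def2-SVP in the gas phase. After it we write down a reaction energy of -82.3 kcal/mol in electronic energy between the separate, relaxed molecules of the two sides at PBE0-D3(BJ)/def2-TZVP//B3LYP-D3(BJ)/def2-SVP in the gas phase. The row closes with a reaction energy of -78.5 kcal/mol in electronic energy between the separate, relaxed molecules of the two sides at ωB97X-D/def2-TZVP//B3LYP-D3(BJ)/def2-SVP in the gas phase.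

Back to the barrier, then, and we set each level beside the geometry's own, in the same order. We begin with the dispersion term, which has a line of its own on the board: at B3LYP-D3(BJ)/def2-SVP, in electronic energy, the D3(BJ) dispersion term lowers the barrier, counted from the separated molecules, by 10.9 kcal/mol. Next in the row, from B3LYP-D3(BJ)/def2-SVP to PBE0-D3(BJ)/def2-TZVP//B3LYP-D3(BJ)/def2-SVP the barrier, counted from the separated molecules, rises by 2.0 kcal/mol; both barriers are in electronic energy in the gas phase. And for the last level, from B3LYP-D3(BJ)/def2-SVP to ωB97X-D/def2-TZVP//B3LYP-D3(BJ)/def2-SVP the barrier, counted from the separated molecules, rises by 6.2 kcal/mol; both barriers are in electronic energy in the gas phase.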